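Look first at what surrounds the carbonyl in the bridged ketone `[O:2]=[C:3]1[C@H:5]2CC[C@@H:1]1[C:9](C(F)(F)F)=[C:8]2c1ccc(F)cc1`. The carbonyl carbon C3 carries O2 and is bonded to the two bridgehead carbons, C1 and C5, each of which bears one hydrogen. C1 is joined to C9, and C9 carries a trifluoromethyl group. C5 is joined to C8, and C8 carries the group that varies. C8 and C9 are linked by the double bond of the bicycle, and two methylene groups connect C1 and C5 on the other side.

All four members lose carbon monoxide, `[C-]#[O+]`, in the same kind of reaction, written here for the 4-fluorophenyl member: `Fc1ccc([C:8]2=[C:9](C(F)(F)F)[C@H:1]3CC[C@@H:5]2[C:3]3=[O:2])cc1>>[O+:2]#[C-:3].Fc1ccc([C:8]2=[CH:5]CC[CH:1]=[C:9]2C(F)(F)F)cc1`. C5-C3 and C1-C3 break, and no new bond between separate atoms is drawn. C5-C8 and C9-C1 each rise to a double bond, C8-C9 drops to a single bond, and C3-O2 rises to a triple bond. What stays behind is a six-membered carbon ring with two double bonds, `Fc1ccc(C2=CCCC=C2C(F)(F)F)cc1` in this member.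

The members differ in the group on C8: 4-fluorophenyl in `[O:2]=[C:3]1[C@H:5]2CC[C@@H:1]1[C:9](C(F)(F)F)=[C:8]2c1ccc(F)cc1`, 4-pyridyl in `[O:2]=[C:3]1[C@H:1]2CC[C@@H:5]1[C:8](c1ccncc1)=[C:9]2C(F)(F)F`, 4-chlorophenyl in `[O:2]=[C:3]1[C@H:1]2CC[C@@H:5]1[C:8](c1ccc(Cl)cc1)=[C:9]2C(F)(F)F` and bromo in `[O:2]=[C:3]1[C@H:5]2CC[C@@H:1]1[C:9](C(F)(F)F)=[C:8]2Br`. Three of them tie C8 to a carbon of a six-membered ring, with fluorine, nitrogen or chlorine at the position opposite that carbon. The bromo member puts the halogen straight on C8. Seen from the carbonyl, the varied group stands on the neighbour of C5, and the trifluoromethyl group stands on the neighbour of C1. The two bonds that break therefore have different surroundings in every member.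

That leaves a few plain questions. How high is the barrier to losing carbon monoxide, and how far does it move with the group on C8? Do the two breaking bonds stretch evenly? What follows is electronic energy at ωB97M-V/def2-TZVP on geometries from B3LYP-D3(BJ)/def2-SVP in the gas phase wherever nothing else is named, with each barrier counted from the reactant at its lowest located minimum.

Take the fluorinated aryl group and the pyridyl group as a pair: the barrier in electronic energy above the reactant at its lowest located minimum at ωB97M-V/def2-TZVP//B3LYP-D3(BJ)/def2-SVP in the gas phase for the 4-fluorophenyl member, 38.2 kcal/mol, and that for the 4-pyridyl member, 37.3 kcal/mol, are about the same. The other pair, the chlorinated aryl group and the bromo group, gives a second comparison: the barrier in electronic energy above the reactant at its lowest located minimum at ωB97M-V/def2-TZVP//B3LYP-D3(BJ)/def2-SVP in the gas phase for the bromo member, 37.3 kcal/mol, is lower than that for the 4-chlorophenyl member, 38.9 kcal/mol. Over the whole set, the spread comes out as a range of 1.6 kcal/mol between the lowest and the highest value of the barrier in electronic energy above the reactant at its lowest located minimum at ωB97M-V/def2-TZVP//B3LYP-D3(BJ)/def2-SVP in the gas phase in the series.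

Does the energy of the overall change, from the ketone to the separated products, vary along with the barrier? The calculation finds a reaction energy of 8.4 kcal/mol in electronic energy between the separate, relaxed molecules of the two sides at ωB97M-V/def2-TZVP//B3LYP-D3(BJ)/def2-SVP in the gas phase for the 4-fluorophenyl member. Next stands a reaction energy of 7.6 kcal/mol in electronic energy between the separate, relaxed molecules of the two sides at ωB97M-V/def2-TZVP//B3LYP-D3(BJ)/def2-SVP in the gas phase for the 4-pyridyl member. Then comes a reaction energy of 8.2 kcal/mol in electronic energy between the separate, relaxed molecules of the two sides at ωB97M-V/def2-TZVP//B3LYP-D3(BJ)/def2-SVP in the gas phase for the 4-chlorophenyl member. The fourth ketone has a reaction energy of 7.2 kcal/mol in electronic energy between the separate, relaxed molecules of the two sides at ωB97M-V/def2-TZVP//B3LYP-D3(BJ)/def2-SVP in the gas phase for the bromo member.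

Now the geometry of the saddle point, beginning with the bond on the side of the varied group. How long is C5-C3 in each member? In rising order of the length of C5-C3 at the transition state: the 4-fluorophenyl member, 2.08 Å, and the 4-pyridyl member, 2.08 Å, about the same; the 4-chlorophenyl member, 2.13 Å, and the bromo member, 2.13 Å, about the same.

Within a single member, which of the two breaking bonds is stretched further? In the optimised structures, C5-C3 at the transition state of the 4-fluorophenyl member, 2.08 Å, is shorter than C1-C3, 2.12 Å, and C5-C3 at the transition state of the 4-pyridyl member, 2.08 Å, is shorter than C1-C3, 2.13 Å. For the remaining pair, C1-C3 at the transition state of the 4-chlorophenyl member, 2.09 Å, is shorter than C5-C3, 2.13 Å, and C5-C3 at the transition state of the bromo member, 2.13 Å, is longer than C1-C3, 2.08 Å.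

Length is one measure of a breaking bond, and bond order is another. Bond orders are Wiberg bond orders in the IAO basis, at B3LYP-D3(BJ)/def2-SVP. How evenly do the two bonds give way by that measure? C5-C3 stands at 56% of its change in bond order at the transition state of the 4-fluorophenyl member, and C1-C3 stands at 58% of its change in bond order. C5-C3 stands at 59% of its change in bond order at the transition state of the bromo member, and C1-C3 stands at 56% of its change in bond order. For the pyridyl and chlorinated aryl groups, C1-C3 and C5-C3 are about equally far along at the transition state of the 4-pyridyl member, and C5-C3 and C1-C3 are about equally far along at the transition state of the 4-chlorophenyl member. Placed along the path from ketone to products, the transition state is central in all four members.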